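`C/[CH:2]=[CH:7]\[C:5](=O)[OH:8]`

Four atoms make up the ring in which the bonds change at the saddle point: C2, C7, C5 and O8. In the reactant `C/[CH:2]=[CH:7]\[C:5](=O)[OH:8]` three of them stand in a chain, C2 joined to C7 and C7 to C5, and the hydroxyl oxygen O8 hangs on the carboxyl carbon C5. The product is `C[CH:2]([OH:8])[CH:7]=[C:5]=O`, where the same oxygen sits on C2.

Which bonds must change for that? C2-O8 forms. C5-O8 breaks. C7-C2 drops to a single bond, and C5-C7 rises to a double bond. The hydroxyl group keeps its hydrogen and passes from one end of the three-carbon chain to the other, while the methyl group on C2 and the carbonyl oxygen on C5 keep their places. The whole step reads `C/[CH:2]=[CH:7]\[C:5](=O)[OH:8]>>C[CH:2]([OH:8])[CH:7]=[C:5]=O`.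

Where do the structures come from? The saddle point and the minima on both sides of it were optimised at B3LYP-D3(BJ)/def2-SVP in the gas phase. Every other level named below is a single point on those structures.

Before any energy, what is the convention? For all that comes next, energies are given in electronic energy at B3LYP-D3(BJ)/def2-SVP in the gas phase, unless something else is named, and a barrier is counted from the minimum at the reactant end of the path.

How high is the barrier of this hydroxyl shift, and how does the number differ from one level to another? In the calculation, keeping the structures of the saddle point and of the minima on both sides as B3LYP-D3(BJ)/def2-SVP gave them, the barrier in electronic energy above the minimum at the reactant end of the path in the gas phase is 67.2 kcal/mol at B3LYP-D3(BJ)/def2-SVP, 67.6 kcal/mol at B3LYP/def2-SVP and 70.1 kcal/mol at M06-2X/def2-TZVP.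

What does the step cost or give back between its two ends? The geometry's own level yields a 25.8 kcal/mol reaction energy in electronic energy between the minima at the two ends of the path at B3LYP-D3(BJ)/def2-SVP in the gas phase. With the dispersion term left out there is a 26.0 kcal/mol reaction energy in electronic energy between the minima at the two ends of the path at B3LYP/def2-SVP//B3LYP-D3(BJ)/def2-SVP in the gas phase. The third level has a 22.6 kcal/mol reaction energy in electronic energy between the minima at the two ends of the path at M06-2X/def2-TZVP//B3LYP-D3(BJ)/def2-SVP in the gas phase.

What does the dispersion term do to the barrier? Here, at B3LYP-D3(BJ)/def2-SVP, in electronic energy, the D3(BJ) dispersion term moves the barrier, counted from the minimum at the reactant end of the path, by 0.4 kcal/mol, which counts as about the same.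

And which way does the barrier shift at the third level against the geometry's own? For this one saddle point, set against B3LYP-D3(BJ)/def2-SVP, M06-2X/def2-TZVP//B3LYP-D3(BJ)/def2-SVP raises the barrier, counted from the minimum at the reactant end of the path, by 2.9 kcal/mol, both in electronic energy in the gas phase.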